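`C#C[c:12]1[o:7][cH:10][cH:11][cH:6]1>>C#C[C:12]#[C:6][CH2:11][CH:10]=[O:7]` is the first reaction, `C[c:9]1[nH][c:3](=O)[n:14](C)[cH:2]1>>C[C:9]1(/[CH:2]=[N:14]/C)N[C:3]1=O` is the second reaction. Each drawing has one molecule on the left and one on the right, and each starts from a five-membered ring.

Starting with the first reaction. What goes in is `C#C[c:12]1[o:7][cH:10][cH:11][cH:6]1`, a furan. Going round, the ring atoms are O7, C10, C11, C6 and C12. C12 sits next to O7 and bears a terminal ethynyl group, which carries no labels and is drawn the same on both sides. C6 is the ring carbon next to C12 and bears H6. C10 and C11 each bear one hydrogen of their own. Counting bonds to hydrogen off the drawing: one on the ethynyl end, one each on C10 and C11, and C6-H6, four altogether.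

Two bonds break and one forms. C6-H6 breaks and C11-H6 forms: H6 moves from one ring carbon to the neighbouring one. C12-O7 breaks, and the ring is open. C11-C10 drops to a single bond and C10-O7 rises to a double bond. C12-C6 is drawn as a triple bond in the product. The product `C#C[C:12]#[C:6][CH2:11][CH:10]=[O:7]` is an open chain: the old ethynyl group, then C12 and C6 as an alkyne unit right next to it, then C11 as a methylene carbon bearing the former H6 and its old hydrogen, then C10 and O7 as an aldehyde group. New at the end are a second alkyne unit, a methylene group and a carbonyl group; gone is the furan ring. At the transition state the reacting atoms C11, H6, C6, C12, O7 and C10 form a ring of six atoms.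

The level is ωB97M-V/def2-TZVP on geometries from B3LYP-D3(BJ)/def2-SVP in the gas phase throughout; each barrier is counted from the minimum at the reactant end of the path. Temperature 298.15 K; zero-point and thermal terms from a frequency calculation at B3LYP-D3(BJ)/def2-SVP. The first reaction's barrier in kcal/mol: electronic energy 90.3; with zero-point energy 86.4; enthalpy 86.5; free energy (harmonic, 1 atm) 86.4; free energy (low modes after Grimme, 1 M) 86.4.

Now the second reaction. What goes in is `C[c:9]1[nH][c:3](=O)[n:14](C)[cH:2]1`, again a five-membered ring, here a cyclic urea with one carbon-carbon double bond in it. Going round: C3, N14, C2, C9 and an unlabelled nitrogen that bears a hydrogen. C3 is the carbonyl carbon and sits between the two nitrogens. N14 bears a methyl group, C2 bears one hydrogen, C9 bears the other methyl group. Bonds to hydrogen: three in each methyl group, one on C2, one on the unlabelled nitrogen, eight altogether, and all of them are drawn unchanged on the right.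

One bond forms and one breaks. N14-C3 breaks, which opens the five-membered ring, and C3-C9 forms, which closes a ring of three atoms out of C9, C3 and the unlabelled nitrogen. C9-C2 drops to a single bond and N14-C2 rises to a double bond. The product `C[C:9]1(/[CH:2]=[N:14]/C)N[C:3]1=O` is a three-membered lactam: C3 keeps its carbonyl oxygen and its bond to the unlabelled nitrogen. C9 now has four single bonds, to its methyl group, to the ring nitrogen, to C3 and to C2. C2 and N14 are attached to C9 as an imine side chain, with the methyl group still on N14. At the transition state the reacting atoms C3, C9, C2 and N14 form a ring of four atoms.

For the second reaction, in kcal/mol: 88.9 in electronic energy, 85.1 with zero-point energy, 85.6 as an enthalpy, 84.3 as a free energy (harmonic, 1 atm), 84.4 as a free energy (low modes after Grimme, 1 M). From 1 atm to 1 M neither free-energy barrier moves: in each reaction one species becomes one saddle point. What is left of the last step once the standard state is set aside, 0.0 in the first reaction and +0.1 kcal/mol in the second, is the low modes' treatment after Grimme.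

Side by side, from the drawings. Alike: each starts from a five-membered ring holding heteroatoms, each breaks one bond from a ring carbon to a ring heteroatom, each keeps all its atoms in one product. Different: the furan ends as an open chain, the cyclic urea ends with a three-membered ring plus a side chain. The furan has a single ring oxygen; the urea has two ring nitrogens and an oxygen outside the ring. The furan carries an alkyne, the urea two methyl groups. A hydrogen atom changes its partner in the ring opening of the furan; in the ring contraction all hydrogens stay where they are drawn. On the hydrogen question, one or more of the bonds that form or break in the first reaction end at a hydrogen atom, in the second reaction none does; both start from one molecule and end as one.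

Setting the furan opening against the urea contraction, counted as the first reaction's barrier less the second's, the gap is +1.4 kcal/mol in electronic energy and +2.0 kcal/mol in free energy (low modes after Grimme, 1 M): it has moved by no more than 1.0 kcal/mol. H6 goes from C6 to C11, carbon to carbon, and among the 830 reactions from one molecule, where a hydrogen goes from carbon to carbon, the zero-point step has a median of -3.7 and its first and last tenth at -5.2 and -2.7 kcal/mol: the first reaction's, -3.9 kcal/mol, lies between these two tenths. With C3, C9, C2 and N14 closing a ring of four, -3.8 kcal/mol is the second reaction's zero-point step; the 2,894 reactions from one molecule with no hydrogen among the atoms whose bonds form or break, whose changing bonds close a ring of four, have a median of -1.9, with the first tenth at -3.3 and the last at -0.8 kcal/mol: it lies below the first. Both rearrangements next to each other: adding zero-point energy moves the first reaction's barrier by -3.9 and the second's by -3.8 kcal/mol: about the same step in both. Counting bonds to hydrogen gave four for the furan, C6-H6 among them, and eight for the urea; above 2,500 cm-1 the first reaction has four modes in the reactant and three at the saddle point, the second eight and eight; in both the first count equals the number of bonds to hydrogen atoms. For the furan and the urea in turn, of the two zero-point steps the modes above 2,500 cm-1 give -4.8 in the first reaction and -1.4 kcal/mol in the second, 3.4 kcal/mol apart, the lower in the first reaction; all other modes together give +0.9 in the first and -2.4 kcal/mol in the second. Hydrogen moving in one, staying put in the other: this pair's two zero-point steps are about the same; in 79 of 100 pairs of this kind the zero-point step is the lower where a hydrogen is among the atoms whose bonds form or break.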